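Look at the two molecules before you think about any arrow. One reactant is `[H]/N=C\[C:6]#[CH:7]`: a triple bond between C6 and C7, where C7 is the terminal carbon with its own hydrogen and C6 carries the imine group. The other reactant is `C[CH2:8][CH3:1]`, plain propane: C8 is the middle carbon, with a methyl group on one side and C1 on the other, and C1 is a methyl carbon itself. The products are `C[CH:8]=[CH2:1]` and `[H]/N=C\[CH:6]=[CH2:7]`.

Which bonds have to change? Two hydrogens change hands. C8-H8 breaks and C1-H1 breaks in propane. H8-C6 forms and H1-C7 forms on the other partner. In the drawings C8-C1 rises to a double bond, and C6-C7 drops to a double bond. Count the reacting atoms: four carbons and two hydrogens, so the transition state is a ring of six atoms.

What would you guess from the drawings alone? A forecaster who saw only the structures reasoned that weakening two strong bonds to hydrogen at once should be costly. It thought that the energy gained on turning the alkyne into an alkene should help, and that the imine group on C6 could spread out developing radical character. The forecaster judged the bond from the secondary carbon C8 to H8 to be the weaker of the two in propane. It therefore expected that bond to be strongly stretched at the saddle point and H8 to sit close to C6. The forecaster also expected the breaking of C8-H8 to be further advanced than the making of H8-C6.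

Now the geometry. At the saddle point the calculation gives 1.49 Å for H8-C6 and 1.32 Å for H1-C7 and 1.27 Å for C8-H8 and 1.40 Å for C1-H1 at the transition state. For the breaking bond at the secondary carbon, the forecast of 1.44 Å for C8-H8 came out 0.17 Å too long. For the bond that H8 makes, the forecast of 1.36 Å for H8-C6 came out 0.13 Å too short, which counts as a hit.

How far has each bond come? One definition is needed here: by bond order is meant the Wiberg bond order in the IAO basis, by charge the IAO charge, at B3LYP-D3(BJ)/def2-SVP on the data set's geometries. For the H8 pair the calculation finds that C8-H8 stands at 39% of its change in bond order at the transition state, and H8-C6 stands at 36% of its change in bond order. On which of these two is further along: the blind forecast that C8-H8 would be further along than H8-C6 at the transition state does not hold: C8-H8 and H8-C6 are about equally far along at the transition state. And the other hydrogen? There C1-H1 stands at 54% of its change in bond order at the transition state, and H1-C7 stands at 53% of its change in bond order. Comparing the two new bonds, H1-C7 is further along than H8-C6 at the transition state. The carbon frame at the same geometry shows a bond order of 1.29 for C8-C1 at the transition state and a bond order of 2.27 for C6-C7. Where does that place the saddle point between the two sides? Over the ring, the four forming and breaking bonds have made 45% of their change in bond order on average, and the saddle point is central.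

Only now do we ask about energy, and the convention comes first: what follows is electronic energy at B3LYP-D3/TZVP in the gas phase wherever nothing else is named, with each barrier counted from the separate reactants, each as the data set optimised it on its own. The energies are the RGD1 data set's own, at B3LYP-D3/TZVP; the set assigned the saddle point to this reaction with a trained classifier and reports no path followed from it at a DFT level; bond orders and charges are ours, at B3LYP-D3(BJ)/def2-SVP on the data set's geometries.

How high is the climb? The calculation gives a barrier of 42.9 kcal/mol in electronic energy at B3LYP-D3/TZVP in the gas phase (above the separate reactants, each as the data set optimised it on its own). On this number, the blind forecast of 46.0 kcal/mol for the barrier in electronic energy at B3LYP-D3/TZVP in the gas phase (above the separate reactants, each as the data set optimised it on its own) came out 3.1 kcal/mol too high. How do the two sides compare? The calculation gives a reaction energy of -15.7 kcal/mol in electronic energy at B3LYP-D3/TZVP in the gas phase (between the molecules of the two sides, each as the data set optimised it on its own). And the way back, from propene and the conjugated imine? For that direction the calculation gives a 58.6 kcal/mol reverse barrier in electronic energy at B3LYP-D3/TZVP in the gas phase (above the separate products, each as the data set optimised it on its own).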